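`FC(F)[C:9]#[N+:6][S-:3].C[C:5]1=[CH:2]CCC1=O>>C[C@:5]12C(=O)CC[C@H:2]1[C:9](C(F)F)=[N:6][S:3]2`

`N#CC[C:9]#[N+:6][S-:3].C[C:5]1=[CH:2]CCC1=O>>C[C@:5]12C(=O)CC[C@H:2]1[C:9](CC#N)=[N:6][S:3]2`

The pair shown is made of two reactions of a single class: from left to right as drawn, a 1,3-dipolar cycloaddition of a nitrile sulfide to an alkene each time.

The difluoromethyl member and the cyanomethyl member start from the same alkene, a five-membered ring ketone with a methyl group on C5 of its C2-C5 double bond. Each also has a nitrile sulfide on its left-hand side, with the atoms C9, N6 and S3 in a row, a positive formal charge on N6 and a negative one on S3. Each right-hand side is a single molecule of two five-membered rings that share one bond. It holds two bonds absent from the left-hand side: C9-C2 forms and S3-C5 forms. The new ring runs through C2, C5, S3, N6 and C9. C2-C5 drops to a single bond, C9-N6 is triple on the left-hand side and double on the right-hand side, and the formal charges on N6 and S3 are gone. The one group changed between the members is the substituent on C9: difluoromethyl in the difluoromethyl member, cyanomethyl in the cyanomethyl member. On both sides of each reaction, this group is bonded directly to C9, an atom whose bonds change. In the cyanomethyl member, a methylene carbon links the cyano group to C9.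

The four reaction energies are electronic energies, computed for the gas phase; both reaction energies are defined alike: the difference between the separate, relaxed molecules of the two sides, with the left-hand side subtracted; lower means further towards the negative; at 1.0 kcal/mol or less apart, two reaction energies are too close to call; at neither level is a structure relaxed again: reactants and products stand as optimised at B3LYP-D3(BJ)/def2-SVP.

At B3LYP-D3(BJ)/def2-SVP, -48.3 kcal/mol is computed as the reaction energy of the difluoromethyl member, -45.8 kcal/mol as that of the cyanomethyl member; the difluoromethyl member's reaction energy is the lower of the two, by 2.5 kcal/mol.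

At ωB97M-V/def2-TZVP the reaction energy of the difluoromethyl member is -56.2 kcal/mol and that of the cyanomethyl member -53.6 kcal/mol: a difference of 2.6 kcal/mol, and the difluoromethyl member lies lower.

The cyanomethyl member's reaction energy less the difluoromethyl member's equals the energy of an exchange on paper, in which the cyanomethyl member's reaction runs forwards and the difluoromethyl member's backwards.

The shifts from B3LYP-D3(BJ)/def2-SVP to ωB97M-V/def2-TZVP are -7.9 kcal/mol (the difluoromethyl member) and -7.8 kcal/mol (the cyanomethyl member); the difference was +2.5 kcal/mol and becomes +2.6 kcal/mol: a change of 0.1 kcal/mol.

For this class the count runs over 1,131 pairs, which draw on 621 reactions: 0.5 kcal/mol is the median size of a difference's change, 7.4 kcal/mol that of a reaction energy's shift; in eight pairs out of ten the change is 1.1 kcal/mol or less; ranking is possible at B3LYP-D3(BJ)/def2-SVP for 879 pairs: at ωB97M-V/def2-TZVP the ranking comes out the same in 798, opposite in none, too close to call in 81; this pair was itself counted.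

On a further pair from this class, take the difference at ωB97M-V/def2-TZVP to be its value at B3LYP-D3(BJ)/def2-SVP: within 1.1 kcal/mol of that value eight times out of ten; of the 879 ranked pairs the ranking survives in 798; the 0.5 kcal/mol of a difference compares with 7.4 kcal/mol for a reaction energy on its own: at least double; the accuracy of either level is not what these counts test.

Held against that rule, this pair's difference changes by 0.1 kcal/mol, within the rule's 1.1 kcal/mol; the ranking is the same both times: the difluoromethyl member lies lower at B3LYP-D3(BJ)/def2-SVP and at ωB97M-V/def2-TZVP.

How often such an estimate holds was counted on some computed cases of the class; for further cases it may hold less often.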